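What could the forecaster see, and what not? It saw the drawn structures, the list of bonds that change, and the level and medium at which the answer would be given. It saw no energy, no length and no bond order.

The reactant is `C=N/[CH:5]=[C:9](/[OH:8])[C:1](N)=O`. Here C9 bears the hydroxyl oxygen O8 and the carboxamide carbon C1, and it is drawn with a double bond to C5, which carries the imine nitrogen. The product is `[H]/[O+:8]=[C-:9]/[CH:5](N=C)[C:1](N)=O`. The carboxamide group has moved over to the neighbouring carbon: C1-C9 breaks and C1-C5 forms. C9 is left with two drawn neighbours, and the drawing gives it a formal negative charge next to a formal positive charge on O8. At the transition state the reacting atoms form a ring of three atoms.

The forecaster reasoned that the reactant is a flat, conjugated system that would give up its conjugation in the shift. It thought that the divalent carbon at C9 would be only partly rescued by the lone pair of the hydroxyl group. The step was therefore expected to cost a great deal of energy, and the transition state was expected to be late. The forecaster judged the carbonyl carbon a poor bridging group, and it thought that the amide nitrogen would not help. It reasoned that the imine on C5 would help the migrating carbon only weakly. The barrier should then lie somewhat above the reaction energy. In such a bridged arrangement the forming bond should be fairly short, while the breaking bond was expected to be stretched further.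

What has to be known to begin with? The geometry of the three-membered ring at the saddle point. For reference, the optimised structures have C1-C9 at 1.52 Å at the reactant end of the path and C1-C5 at 1.56 Å at the product end of the path. Where does the new bond stand on the way? The saddle point shows C1-C5 at 1.93 Å at the transition state. On this distance, the forecast of 1.80 Å for C1-C5 is 0.13 Å shorter than the calculated value and counts as a hit. And the bond that is given up? The same structure has C1-C9 at 1.93 Å. The forecast of 2.05 Å for C1-C9 is 0.12 Å longer than the calculated value and counts as a hit.

Is this point a true saddle, and what moves in it? The frequency analysis yields a single imaginary frequency of 579i cm-1. Within that mode, of the stretching of the two forming and breaking bonds in the imaginary mode, C1-C9 makes up 58%.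

Lengths alone do not say how much bonding remains. For that a convention is needed: bond orders are Wiberg bond orders in the IAO basis and charges are IAO charges, at B3LYP-D3(BJ)/def2-SVP. At the saddle point the migrating carbon keeps a C1-C5 bond order of 0.44 at the transition state and a C1-C9 bond order of 0.38. How far along is each bond? By this measure, C1-C5 has made 50% of its change in bond order, and C1-C9 has made 62% of its change in bond order. For the pair, the two forming and breaking bonds have made 56% of their change in bond order on average. As to where the saddle point lies on the path, the blind forecast that the transition state would be late does not hold: this is a central transition state.

What happens to the carbon that is left behind? Its charge goes from 0.18 e on C9 at the reactant end of the path to -0.07 e on C9 at the transition state.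

The remaining question is the height. A convention comes before any energy: what follows is electronic energy at ωB97M-V/def2-TZVP on geometries from B3LYP-D3(BJ)/def2-SVP in the gas phase wherever nothing else is named, with each barrier counted from the minimum at the reactant end of the path. What does the step cost from end to end? The two minima are separated by a reaction energy of 54.4 kcal/mol in electronic energy between the minima at the two ends of the path at ωB97M-V/def2-TZVP//B3LYP-D3(BJ)/def2-SVP in the gas phase. How high is the saddle point, and how does the answer depend on the functional? On the same geometries, with the saddle point and the minima on both sides kept as optimised at B3LYP-D3(BJ)/def2-SVP, the barrier in electronic energy above the minimum at the reactant end of the path in the gas phase comes to 81.5 kcal/mol at B3LYP-D3(BJ)/def2-SVP, 77.2 kcal/mol at M06-2X/def2-TZVP and 76.0 kcal/mol at ωB97M-V/def2-TZVP. Against that figure, the blind forecast of 55.0 kcal/mol for the barrier in electronic energy above the minimum at the reactant end of the path at ωB97M-V/def2-TZVP//B3LYP-D3(BJ)/def2-SVP in the gas phase lies 21.0 kcal/mol under the calculated value.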